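`C[C:7](=O)[O:1]/[C:5](C)=[CH:3]\[C:4](c1ccccc1)=[O:2]`

Take one scaffold and change one thing: the group on C4. Twelve groups go there: (methoxycarbonyl)methyl, 3-furyl, tert-butyl, 2-furyl, difluoromethyl, cyclobutyl, phenyl, isopropyl, methoxymethyl, cyanomethyl, oxazol-2-yl and acetoxymethyl.

Everything else stays put, and the phenyl member shows the job that all of them do: `C[C:7](=O)[O:1]/[C:5](C)=[CH:3]\[C:4](c1ccccc1)=[O:2]>>C[C:7](=O)[O:2]/[C:4](c1ccccc1)=[CH:3]\[C:5](C)=[O:1]`. An acetyl group sits on O1, the oxygen on C5, and it has to walk across to O2, the carbonyl oxygen on C4. So O2-C7 forms and O1-C7 breaks, with C7 as the acetyl carbon that changes partners. The chain between the two oxygens swaps its double bonds: C4-C3 rises to a double bond, C5-O1 rises to a double bond, O2-C4 drops to a single bond and C3-C5 drops to a single bond. C5 carries a methyl group in every member.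

The group that changes is bonded straight to C4, the carbon that holds the oxygen receiving the acetyl. Sorted as drawn, the twelve fall into three sets. Five join C4 through a ring atom: phenyl, 3-furyl, 2-furyl (`C[C:7](=O)[O:1]/[C:5](C)=[CH:3]\[C:4](=[O:2])c1ccco1`), oxazol-2-yl and cyclobutyl. Four put a methylene between C4 and a further group: (methoxycarbonyl)methyl (`COC(=O)C[C:4](=[O:2])/[CH:3]=[C:5](/C)[O:1][C:7](C)=O`), cyanomethyl, methoxymethyl and acetoxymethyl. In the remaining three, the carbon on C4 carries two or three groups other than hydrogen: tert-butyl, isopropyl and difluoromethyl.

Does the choice of group change the price of the shift, and what changes with it? Before any number, the ground rules: energies are given in electronic energy at ωB97M-V/def2-TZVP//B3LYP-D3(BJ)/def2-SVP in the gas phase, unless something else is named, and a barrier is counted from the reactant at its lowest located minimum.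

Set the (methoxycarbonyl)methyl group beside a ring, and the barrier in electronic energy above the reactant at its lowest located minimum at ωB97M-V/def2-TZVP//B3LYP-D3(BJ)/def2-SVP in the gas phase for the (methoxycarbonyl)methyl member, 16.9 kcal/mol, is higher than that for the 3-furyl member, 14.1 kcal/mol. Next, a branched chain meets a ring: the barrier in electronic energy above the reactant at its lowest located minimum at ωB97M-V/def2-TZVP//B3LYP-D3(BJ)/def2-SVP in the gas phase for the tert-butyl member, 13.8 kcal/mol, and that for the 2-furyl member, 14.3 kcal/mol, are about the same. Fluorine enters with the following pair, where the barrier in electronic energy above the reactant at its lowest located minimum at ωB97M-V/def2-TZVP//B3LYP-D3(BJ)/def2-SVP in the gas phase for the difluoromethyl member, 15.5 kcal/mol, is higher than that for the cyclobutyl member, 13.9 kcal/mol. The phenyl ring and the isopropyl group make another pair: the barrier in electronic energy above the reactant at its lowest located minimum at ωB97M-V/def2-TZVP//B3LYP-D3(BJ)/def2-SVP in the gas phase for the phenyl member, 13.6 kcal/mol, and that for the isopropyl member, 14.5 kcal/mol, are about the same. Two of the methylene groups stand side by side here: the barrier in electronic energy above the reactant at its lowest located minimum at ωB97M-V/def2-TZVP//B3LYP-D3(BJ)/def2-SVP in the gas phase for the methoxymethyl member, 15.0 kcal/mol, and that for the cyanomethyl member, 14.7 kcal/mol, are about the same. The remaining pair puts a ring with nitrogen in it next to the acetoxymethyl group: the barrier in electronic energy above the reactant at its lowest located minimum at ωB97M-V/def2-TZVP//B3LYP-D3(BJ)/def2-SVP in the gas phase for the oxazol-2-yl member, 15.6 kcal/mol, and that for the acetoxymethyl member, 15.1 kcal/mol, are about the same. Over the twelve members, that leaves a range of 3.3 kcal/mol between the lowest and the highest value of the barrier in electronic energy above the reactant at its lowest located minimum at ωB97M-V/def2-TZVP//B3LYP-D3(BJ)/def2-SVP in the gas phase in the series.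

What goes with the barrier from group to group? The obvious place to look is the carbon that bears the group, before anything has moved. For what comes now, the bond orders are of Wiberg's kind, in the IAO basis and the charges are IAO charges, at B3LYP-D3(BJ)/def2-SVP. Among the rings, the starting structures show 0.35 e on C4 at the reactant end of the path for the phenyl member, 0.35 e on C4 at the reactant end of the path for the 3-furyl member and 0.34 e on C4 at the reactant end of the path for the 2-furyl member. The other two rings give 0.34 e on C4 at the reactant end of the path for the oxazol-2-yl member and 0.36 e on C4 at the reactant end of the path for the cyclobutyl member. The methylene set opens with 0.37 e on C4 at the reactant end of the path for the (methoxycarbonyl)methyl member and 0.38 e on C4 at the reactant end of the path for the cyanomethyl member, and goes on with 0.35 e on C4 at the reactant end of the path for the methoxymethyl member and 0.36 e on C4 at the reactant end of the path for the acetoxymethyl member. The third set has 0.36 e on C4 at the reactant end of the path for the tert-butyl member, 0.37 e on C4 at the reactant end of the path for the isopropyl member and 0.33 e on C4 at the reactant end of the path for the difluoromethyl member.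

Can a straight line be drawn through these values and the barriers? Across the series the barrier in electronic energy above the reactant at its lowest located minimum at ωB97M-V/def2-TZVP//B3LYP-D3(BJ)/def2-SVP in the gas phase shows no usable straight-line relation with the charge on C4 at the reactant end of the path.

Now the new bond itself. How long is it at the top of the climb, in one member from each set and one more? The optimised structures have O2-C7 measuring 1.73 Å at the transition state of the phenyl member, O2-C7 measuring 1.74 Å at the transition state of the (methoxycarbonyl)methyl member and O2-C7 measuring 1.77 Å at the transition state of the difluoromethyl member.

How evenly do the bonds change in those members? The calculation puts down a synchronicity of 0.97 at the transition state of the phenyl member, a synchronicity of 0.93 at the transition state of the (methoxycarbonyl)methyl member and a synchronicity of 0.92 at the transition state of the difluoromethyl member.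

How far have the two bonds come by then? On average the two forming and breaking bonds stand at 51% of their change in bond order at the transition state of the (methoxycarbonyl)methyl member.

And where does the saddle point stand along the path for the whole series? The transition state is central in all twelve members.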